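`C[SiH:5](C)[CH2:3]/[CH:4]=[CH:9]/c1ccc(Cl)cc1>>C[SiH:5](C)[C@@H:9](c1ccc(Cl)cc1)[CH:4]=[CH2:3]`

`CC(C)C/[CH:9]=[CH:4]/[CH2:3][SiH:5](C)C>>CC(C)C[C@H:9]([CH:4]=[CH2:3])[SiH:5](C)C`

One class holds both reactions shown: taken from left to right as drawn, either one is a 1,3-silyl shift of an allylsilane.

Both reactions have the same three reacting carbons, C3, C4 and C9, and the same silicon atom, Si5, which carries two methyl groups and a hydrogen. In the 4-chlorophenyl member and in the isobutyl member alike, the left-hand side is an allylsilane: Si5 is bonded to the methylene carbon C3, C3 is bonded to C4, and C4 and C9 are the two carbons of the double bond. The right-hand side of each is an isomer of that allylsilane, with Si5 and a terminal vinyl group, made up of C4 and C3, both on C9. The right-hand side has the new bond Si5-C9, and Si5-C3 is lost. C3-C4 rises to a double bond, and C4-C9 drops to a single bond. The one group that is changed is the group on C9. In the 4-chlorophenyl member it is the 4-chlorophenyl ring, bonded to C9 through the ring carbon opposite the chlorine; in the isobutyl member it is the isobutyl group, bonded to C9 through its methylene carbon. On each side of each reaction this group stands directly on C9, an atom whose bonds change: on the left-hand side at one end of the double bond, on the right-hand side on the carbon that bears Si5 and the vinyl group.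

Which member has the lower, that is the more negative, reaction energy is said only for differences above 1.0 kcal/mol; either member's reaction energy is a difference between the reactant and the product, each at its lowest located minimum: right-hand side less left-hand side; the reaction energies compared come from the single level B3LYP-D3(BJ)/def2-SVP, for the gas phase; the same structures, optimised at B3LYP-D3(BJ)/def2-SVP, are used for both kinds of energy, and the harmonic frequencies come from that level; each free energy is that of ideal gases at 1 atm and 298.15 K.

The 4-chlorophenyl member's reaction energy in electronic energy amounts to 5.6 kcal/mol, the isobutyl member's to 3.2 kcal/mol: a difference of 2.4 kcal/mol, and the isobutyl member lies lower.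

In free energy the reaction energy of the 4-chlorophenyl member is 5.8 kcal/mol and that of the isobutyl member 4.1 kcal/mol: a difference of 1.7 kcal/mol, and the isobutyl member lies lower.

On paper, the isobutyl member's reaction forwards and the 4-chlorophenyl member's backwards add up to an exchange, whose energy is the isobutyl member's reaction energy less the 4-chlorophenyl member's.

From electronic energy to free energy, +0.2 kcal/mol is the shift of the 4-chlorophenyl member's reaction energy and +0.9 kcal/mol that of the isobutyl member's; the difference reads -2.4 kcal/mol in electronic energy and -1.7 kcal/mol in free energy and so changes by 0.7 kcal/mol.

For 253 counted pairs from 195 reactions of the class, a reaction energy shifts by 0.4 kcal/mol in the median, a difference by 0.4 kcal/mol (sizes only); eight in ten differences change by 1.0 kcal/mol at most; a lower member is named in electronic energy in 141 pairs; in free energy that member stays lower in 119, gives way in none, and the call is too close in 22; this pair was itself counted for the class.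

If a further pair from the class is to be judged, take the difference as it stands in electronic energy and use that value in free energy: eight pairs out of ten stay within 1.0 kcal/mol; the ranking is kept in 119 of 141 ranked pairs; here the difference is no steadier than a single reaction energy, whose median shift is 0.4 kcal/mol against 0.4 kcal/mol; what is measured is the change of the kind of energy, not the error of the harmonic treatment.

For this pair the rule is off by 0.7 kcal/mol, a miss within the 1.0 kcal/mol that covers eight pairs in ten; and the isobutyl member keeps the lower reaction energy from electronic energy to free energy.

How often such an estimate holds was counted on some computed cases of the class; for further cases it may hold less often.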